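The reaction as drawn is `C(SC/C([N+]([O-])=O)=C1/NCCN1Cc1cnc(cc1)Cl)[C:6]#[CH:3].[N-:9]=[N+:5]=[N:4]c1ccc(OC)cc1>>O(C)c1ccc(-[n:4]2[n:5][n:9][cH:3][c:6]2CSC/C([N+](=O)[O-])=C2/NCCN2Cc2ccc(nc2)Cl)cc1`. The substrate carries a triple bond between C3 and C6. C3 is the terminal carbon, and C6 bears a methylene group bonded to sulfur. The anisyl azide holds the chain N4, N5 and N9, with N4 on the anisyl ring. In the product, C3-N9 and C6-N4 are new bonds in a triazole ring.

The reaction is a cycloaddition of an azide to a terminal alkyne that gives the 1,5-triazole.

What barrier and what distances would one reach from these drawings? The forecaster was shown the structures, the bonds that change, the method and what was asked, and no number. The forecaster reasoned that no metal would assist the step. It reasoned that the azide would have to bend and the alkyne would have to lose linearity before much bonding was repaid. The forecaster judged this distortion to be the main cost. The forecaster thought the alkyne essentially unactivated, and it expected little electronic acceleration. The nitroenamine was thought to be too remote to conjugate with the triple bond. The forecaster expected some stabilisation between the partners in the reactant to be lost at the compact transition state. That loss should add to the barrier.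

The forecaster pictured both partners bringing their substituents to the same side at C6 and N4. It expected this to keep C6 and N4 further apart. The terminal pair C3 and N9 should come closer and should have the shorter distance of the two.

How high is the barrier?

Both geometries and energies come from a neural network potential named OrbMol v2. The potential approximates ωB97M-V with def2-TZVPD. Geometries and energies both carry a correction from a small network trained on like steps at the potential's target DFT level. Barriers count from the two partners' complex, as gas-phase electronic energy. For the climb to the transition state, the calculation returns an activation barrier of 24.6 kcal/mol. The blind guess of 23.0 kcal/mol for the barrier lies 1.6 kcal/mol under the calculated value. One conformer and arrangement of the partners was followed, and a lower one may exist.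

How much energy separates the two sides? The overall step comes out with an energy of reaction of -68.9 kcal/mol between the minima at either end.

What do the bonds look like at the transition state? GFN2-xTB gave the Wiberg bond orders and the charges. The triple bond of the substrate shows a bond order of 2.54 for C3-C6 at the saddle point. The azide chain has a bond order of 1.45 for N4-N5 and a bond order of 2.02 for N5-N9. The new bonds show a bond order of 0.33 for C3-N9 and a bond order of 0.20 for C6-N4.

And the distances of the new bonds? The product shows C3-N9 at 1.36 Å at the path's end and a C6-N4 distance of 1.36 Å at the path's product end. The computed saddle point has a C3-N9 length of 2.02 Å. The forecast of 2.05 Å for C3-N9 is 0.03 Å longer than the calculated value. The other new bond shows a C6-N4 separation of 2.29 Å in the transition structure. The guess of 2.25 Å for C6-N4 is 0.04 Å shorter than the calculated value.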